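Question: for the addition of `CCC=[N+]=[N-]` to `C=CC(N)=O`, how high is the barrier, how long are the two new bonds at the saddle point, and where on the path does that saddle point lie?

The forecaster could see the two drawn reactants, the drawn product, the list of bonds that change, and the method and medium that were to be used. It could see no energy, no length and no bond order. The reaction as drawn is `CC[CH:7]=[N+:6]=[N-:8].NC(=O)[CH:1]=[CH2:5]>>CC[C@@H:7]1[N:6]=[N:8][CH2:5][C@H:1]1C(N)=O`. To fix the names, partner A is `CC[CH:7]=[N+:6]=[N-:8]`, which bears N6, C7 and N8, and partner B is `[CH2:5]=[CH:1]C(N)=O`, which bears C1 and C5. From the drawing alone, C7-C1 forms and N8-C5 forms, and this gives a ring of five atoms in the product, made of C7, N6, N8, C5 and C1. The ethyl group stays on C7 and the amide group stays on C1, so the two substituted carbons are neighbours in the ring.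

The forecaster reasoned that C7 should be the nucleophilic end of partner A. It reasoned that the amide group should leave partner B short of electrons, and that the filled frontier orbital of partner A should therefore pair with the empty one of partner B. It judged that this pairing should keep the barrier down. It thought that the orientation drawn, with C7 going to the substituted carbon C1, should cost something, and that the s-trans shape should cost something as well. Weighing these, it expected a barrier of middling height above the complex. The forecaster expected the carbon-carbon contact to be the shorter of the two at the saddle point, since it thought that the making of the nitrogen-carbon bond should trail. It expected both contacts to be still remote from their product values and the diazo unit to be only partly bent, and it concluded that the saddle point should be early.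

Now the calculation, beginning with geometry. The reacting atoms form a ring of five atoms at the saddle point, with the amide carbonyl group s-trans to the C1-C5 double bond, and the optimised structure has a single imaginary frequency of 410i cm-1. The carbon-carbon contact comes out with C7-C1 at 2.22 Å at the transition state. On that distance, the forecast of 2.20 Å for C7-C1 came out 0.02 Å too short, which counts as a hit. For scale, the same pair of atoms ends with C7-C1 at 1.55 Å at the product end of the path. The nitrogen-carbon contact is found with N8-C5 at 2.24 Å at the transition state. The forecast of 2.45 Å for N8-C5 came out 0.21 Å too long. This pair ends with N8-C5 at 1.49 Å at the product end of the path.

The height of the saddle point is the next thing asked. A word on conventions: the level is ωB97M-V/def2-TZVP//B3LYP-D3(BJ)/def2-SVP in the gas phase and the energies are given in electronic energy, unless something else is named; a barrier is counted from the complex of the two partners. The computation yields a barrier of 6.6 kcal/mol in electronic energy above the separated molecules at B3LYP-D3(BJ)/def2-SVP in the gas phase. That number can be taken apart. Partner A takes 18.3 kcal/mol of electronic energy to distort partner A into its transition-state shape at B3LYP-D3(BJ)/def2-SVP in the gas phase, and partner B takes 7.9 kcal/mol of electronic energy to distort partner B into its transition-state shape at B3LYP-D3(BJ)/def2-SVP in the gas phase. Against these costs stands an electronic interaction energy of -19.7 kcal/mol between the two distorted partners at the transition state at B3LYP-D3(BJ)/def2-SVP in the gas phase. The orbitals were also part of the question, and here the gap from the HOMO of partner A to the LUMO of partner B at B3LYP-D3(BJ)/def2-SVP, 4.6 eV, is smaller than the gap from the HOMO of partner B to the LUMO of partner A at B3LYP-D3(BJ)/def2-SVP, 5.7 eV. The climb amounts to a barrier of 13.3 kcal/mol in electronic energy above the complex of the two partners at ωB97M-V/def2-TZVP//B3LYP-D3(BJ)/def2-SVP in the gas phase. As for the height, the blind forecast of 13.0 kcal/mol for the barrier in electronic energy above the complex of the two partners at ωB97M-V/def2-TZVP//B3LYP-D3(BJ)/def2-SVP in the gas phase came out 0.3 kcal/mol too low, which counts as a hit. Beyond the saddle point the ring closes with a reaction energy in electronic energy between the minima at the two ends of the path at ωB97M-V/def2-TZVP//B3LYP-D3(BJ)/def2-SVP in the gas phase that comes to -36.9 kcal/mol.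

What remains is the place of the saddle point on the path, and bond orders speak to that; the bond orders are of Wiberg's kind, in the IAO basis, at B3LYP-D3(BJ)/def2-SVP. For the two new bonds, C7-C1 has made 34% of its change in bond order at the transition state, and N8-C5 has made 33% of its change in bond order. Inside the two partners the calculation finds a C7-N6 bond order of 1.29, a C1-C5 bond order of 1.55 and an N6-N8 bond order of 2.26. Concerning the position, the blind forecast that the transition state would be early holds: this is an early transition state.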